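I read the drawing first: `CC(C)O[c:7]1[n:10][n:11][cH:3][n:9][n:5]1.[CH:6]#[CH:4]>>CC(C)O[C@:7]12[N:10]=[N:11][C@H:3]([N:9]=[N:5]1)[CH:4]=[CH:6]2`. The isopropoxy group sits on C7, bound through its oxygen. C3 carries only a hydrogen. Nitrogen flanks both: N5 and N10 on C7, N9 and N11 on C3. The ring of `CC(C)O[c:7]1[n:10][n:11][cH:3][n:9][n:5]1` has six atoms, four nitrogens and two carbons. The partner `[CH:6]#[CH:4]` has one hydrogen on each of C4 and C6 and no other group. I commit to the bonds. C7-C6 forms. C3-C4 forms. C6-C4 is drawn triple on the left and double on the right.

As drawn, from left to right, this step is a Diels-Alder reaction of an azine with an alkyne.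

Now the forecast from the structures. The forecaster reasoned that the alkyne would be a poor partner because its filled orbital was low and it brought no donating group. It thought that the oxygen lone pair on C7 would make the ring a slightly worse acceptor and push the barrier up further. The forecaster argued that two new sigma bonds should place the adduct clearly below the separated molecules. It expected the new bicyclic framework to hold back some of that gain.

Time for energies. Energies are given in electronic energy at ωB97M-V/def2-TZVP//B3LYP-D3(BJ)/def2-SVP in the gas phase and a barrier is counted from the separated molecules, unless something else is named. I start from the bare saddle point, and the calculation finds a 19.8 kcal/mol barrier at ωB97M-V/def2-TZVP//B3LYP-D3(BJ)/def2-SVP in the gas phase, in electronic energy, above the separated molecules. The blind forecast of 22.0 kcal/mol for the barrier in electronic energy above the separated molecules at ωB97M-V/def2-TZVP//B3LYP-D3(BJ)/def2-SVP in the gas phase proved 2.2 kcal/mol too high.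

I take the kinds of energy in turn. Zero-point energy comes in, and I write down a 20.9 kcal/mol barrier at ωB97M-V/def2-TZVP//B3LYP-D3(BJ)/def2-SVP in the gas phase, in electronic energy with zero-point energy, above the separated molecules. For enthalpy I note a 19.8 kcal/mol barrier at ωB97M-V/def2-TZVP//B3LYP-D3(BJ)/def2-SVP in the gas phase, in enthalpy, above the separated molecules.

The free energy of activation is the gap in free energy between the saddle point and its starting state, the quantity that enters a rate.

The harmonic treatment comes to a 31.7 kcal/mol barrier at ωB97M-V/def2-TZVP//B3LYP-D3(BJ)/def2-SVP in the gas phase, in free energy (harmonic, 1 atm), above the separated molecules. Treating the low modes after Grimme brings a 31.8 kcal/mol barrier at ωB97M-V/def2-TZVP//B3LYP-D3(BJ)/def2-SVP in the gas phase, in free energy (low modes after Grimme, 1 atm), above the separated molecules. The standard state is my next switch, and the harmonic entry becomes a 29.8 kcal/mol barrier at ωB97M-V/def2-TZVP//B3LYP-D3(BJ)/def2-SVP in the gas phase, in free energy (harmonic, 1 M), above the separated molecules. The Grimme entry becomes a 29.9 kcal/mol barrier at ωB97M-V/def2-TZVP//B3LYP-D3(BJ)/def2-SVP in the gas phase, in free energy (low modes after Grimme, 1 M), above the separated molecules.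

Where does the count start? The two partners also form a complex at the reactant end of the path. From that complex the calculation has a 23.9 kcal/mol barrier at ωB97M-V/def2-TZVP//B3LYP-D3(BJ)/def2-SVP in the gas phase, in electronic energy, above the complex of the two partners. The same zero in free energy carries a 28.0 kcal/mol barrier at ωB97M-V/def2-TZVP//B3LYP-D3(BJ)/def2-SVP in the gas phase, in free energy (harmonic, 1 M), above the complex of the two partners.

Where does the step lead? The path ends with a reaction energy of -29.1 kcal/mol at ωB97M-V/def2-TZVP//B3LYP-D3(BJ)/def2-SVP in the gas phase, in electronic energy, between the minima at the two ends of the path. I also note a reaction energy of -28.2 kcal/mol at B3LYP-D3(BJ)/def2-SVP in the gas phase, in electronic energy, between the minima at the two ends of the path. The two sides have a reaction energy of -36.5 kcal/mol at ωB97M-V/def2-TZVP//B3LYP-D3(BJ)/def2-SVP in the gas phase, in electronic energy, between the separate, relaxed molecules of the two sides. The blind forecast of -24.0 kcal/mol for the reaction energy in electronic energy between the separate, relaxed molecules of the two sides at ωB97M-V/def2-TZVP//B3LYP-D3(BJ)/def2-SVP in the gas phase proved 12.5 kcal/mol too high.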